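The forecaster thought of the ring that would have to close in `Fc1ccccc1[C:8]#[N+:5][S-:4].C1CC1[C:6]#[CH:2]>>Fc1ccccc1-[c:8]1[n:5][s:4][c:6](C2CC2)[cH:2]1`. As drawn, from left to right, this step is a 1,3-dipolar cycloaddition of a nitrile sulfide to an alkyne. Partner A is `Fc1ccccc1[C:8]#[N+:5][S-:4]`, which bears S4, N5 and C8, and partner B is `[CH:2]#[C:6]C1CC1`, which bears C2 and C6. What can be read off the drawing? C8 carries the fluorophenyl group, C6 carries the cyclopropyl group, and C2 carries a hydrogen. The product holds a ring of five atoms. Two bonds form on the way there: C8-C2 and S4-C6.

What has to be known first is how high the climb should be. The forecaster reasoned that partner A would be a reactive dipole with a high-lying occupied orbital concentrated on sulfur. It judged that the fluorophenyl group would stabilise the developing ring through conjugation and would leave the sulfur end unslowed. The forecaster thought that the cyclopropyl group would raise the occupied orbital of the alkyne a little. It concluded that the barrier would rest on the reactivity of the dipole, with the alkyne as an unremarkable partner.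

What of the two new bonds? The forecaster reasoned that the large sulfur atom would leave its forming bond to C6 long at the saddle. It expected the C8-C2 bond to be shorter and more developed, with smaller atoms at its ends and an open terminal carbon.

That leaves the position of the saddle along the path. The forecaster reasoned that the barrier and a strongly exothermic closure would put the saddle at neither end; it pictured both partners bending, with the new bonds short of their final length. It concluded that the transition state would be central.

Each of these claims needs its number, and the height comes first. Unless something else is named, an energy here is an electronic energy at ωB97M-V/def2-TZVP on geometries from B3LYP-D3(BJ)/def2-SVP in the gas phase, and a barrier is counted from the complex of the two partners. One figure to set down is a barrier in electronic energy above the separated molecules at B3LYP-D3(BJ)/def2-SVP in the gas phase that comes to 7.5 kcal/mol. The step itself has a barrier in electronic energy above the complex of the two partners at ωB97M-V/def2-TZVP//B3LYP-D3(BJ)/def2-SVP in the gas phase that comes to 18.8 kcal/mol. The blind forecast of 16.0 kcal/mol for the barrier in electronic energy above the complex of the two partners at ωB97M-V/def2-TZVP//B3LYP-D3(BJ)/def2-SVP in the gas phase came out 2.8 kcal/mol too low.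

What is paid for at the top of that climb? The electronic distortion energy of partner A at B3LYP-D3(BJ)/def2-SVP in the gas phase, 13.5 kcal/mol, is larger than that of partner B, 7.1 kcal/mol. Against these costs stands an electronic interaction energy of -13.0 kcal/mol between the two distorted partners at the transition state at B3LYP-D3(BJ)/def2-SVP in the gas phase. Which pair of frontier orbitals lies closer? The gap from the HOMO of partner A to the LUMO of partner B at B3LYP-D3(BJ)/def2-SVP, 6.7 eV, is larger than the gap from the HOMO of partner B to the LUMO of partner A at B3LYP-D3(BJ)/def2-SVP, 4.7 eV. And what does the whole step deliver? The calculation arrives at a reaction energy in electronic energy between the minima at the two ends of the path at ωB97M-V/def2-TZVP//B3LYP-D3(BJ)/def2-SVP in the gas phase that comes to -77.7 kcal/mol.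

Now the geometry of the saddle, one bond at a time. The optimised structure has a C8-C2 distance of 2.24 Å at the transition state. The forecast of 2.25 Å for C8-C2 came out 0.01 Å too long, which counts as a hit. The sulfur end comes next, with an S4-C6 distance of 2.85 Å. The forecast of 2.55 Å for S4-C6 came out 0.30 Å too short. What are these distances to be compared with? The finished ring has a C8-C2 distance of 1.44 Å at the product end of the path and an S4-C6 distance of 1.74 Å.

A distance alone gives no measure of bonding, and the last question needs one. Bond orders are Wiberg bond orders in the IAO basis and charges are IAO charges, at B3LYP-D3(BJ)/def2-SVP. The two new contacts appear as C8-C2 with a bond order of 0.26 at the transition state and S4-C6 with a bond order of 0.19. Inside the partners the calculation has C8-N5 with a bond order of 2.14 and C2-C6 with a bond order of 2.59. How do the forming bonds stand on a common scale? C8-C2 stands at 21% of its change in bond order, and S4-C6 stands at 16% of its change in bond order. On average the two forming bonds stand at 18% of their change in bond order, with a synchronicity of 0.88 at the transition state. As to the position of the saddle, the blind forecast that the transition state would be central does not hold: this is an early transition state.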